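Start with the bonds to make and break in `[BH3-:2][NH3+:5].CCC/[CH:8]=[N:3]/C>>[BH2:2][NH2:5].CCC[CH2:8][NH:3]C`: H5-N3 and H2-C8 form, H5-N5 and B2-H2 break. Two hydrogens leave one molecule and land on the other. On the left stands ammonia borane, `[BH3-:2][NH3+:5]`, one boron joined to one nitrogen. B2 carries H2 and two further hydrogens, N5 carries H5 and two further hydrogens, and as drawn B2 bears a formal minus charge and N5 a formal plus charge. Beside it stands the imine `CCC/[CH:8]=[N:3]/C`. C8 is the imine carbon: it holds one hydrogen and a propyl chain, and it is double-bonded to N3. N3 carries a methyl group and, as drawn, no hydrogen at all.

For a synthetic chemist this is the reduction of an imine to an amine, with ammonia borane handing over both hydrogens. H2 moves from B2 to C8, and H5 moves from N5 to N3. C8-N3 drops to a single bond. C8 then holds two hydrogens, the former H2 and the one it had, beside the propyl chain, and N3 holds the former H5 beside the methyl group. That gives the secondary amine `CCC[CH2:8][NH:3]C`. What remains of ammonia borane is `[BH2:2][NH2:5]`: B2 and N5 are still joined, each with two hydrogens left, and the formal charges of the left-hand side are gone from the drawing. All of this is one reaction step, with one saddle point between the two sides. How high is the pass that carries both hydrogens across?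

No structure was relaxed in a solvent: each number there rests on single points at the gas-phase geometries and is set against the gas phase; energies are electronic, at B3LYP-D3(BJ)/def2-SVP, the barrier counted from the complex of the two partners; 0.5 kcal/mol or less counts as about the same. The calculation gives the step a barrier of 19.4 kcal/mol in the gas phase. With the conductor-like model, acetonitrile raises the barrier by 4.1 kcal/mol; toluene raises it by 2.2 kcal/mol. With SMD, acetonitrile raises the barrier by 4.6 kcal/mol; toluene raises it by 2.4 kcal/mol. For each solvent the two continuum models, the conductor-like one and SMD, give barriers within 0.5 kcal/mol of each other. Charges are IAO charges. The named atoms are, as drawn, B2 and N5 of ammonia borane with their hydrogens H2 and H5, and C8 and N3 of the imine; at them H5-N3 and H2-C8 form, H5-N5 and B2-H2 break, and C8-N3 drops to a single bond. At the transition state the named atoms bear about as much charge, signs aside, as at the reactant end of the path. Of every 100 steps computed alike whose named atoms bear about as much charge, signs aside, at the transition state, acetonitrile in the conductor-like model lowers the barrier in 51, leaves it about the same in 33 and raises it in 16: this step is one of the 16 with the higher barrier; in SMD acetonitrile raises this step's barrier.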